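The question is which bonds change in `C=[CH:9][C:6](N)=[C:8]=O>>C=[C:9]=[C:6](N)[CH:8]=O` and what barrier this step carries. As drawn, an amino group sits on C6, an oxygen sits on C8, and C9 is the inner carbon of a vinyl group on C6, with a methylene end as its neighbour. A carbon-hydrogen bond forms, a carbon-hydrogen bond breaks, a carbon-carbon single bond becomes a double bond and a carbon-carbon double bond becomes a single bond: this step and the other members of its class, steps that start from one molecule, taken from a public data set and computed anew, share this pattern of bonds. In the steps of one class the same bonds change and the same ones share an atom; the members have at most 8 non-hydrogen atoms. The reactant is a ketene with an amino group and a vinyl group on its substituted carbon: C8 stands between a double bond to oxygen and a double bond to C6. C9 bears one hydrogen, H9, and a double bond to the methylene carbon. In this step H9 passes from C9 to C8, a carbon that bears no hydrogen in the reactant: C9-H9 breaks and C8-H9 forms. C6-C9 rises to a double bond, and C6-C8 drops to a single bond. At the saddle point the reacting atoms form a ring of four atoms. The product is an allene that carries an aldehyde group: C9 now bears no hydrogen and has two double bonds, one to the methylene carbon and one to C6, and C8 now bears the former H9 and the oxygen. Both barriers are electronic energies in the gas phase, counted from the minimum at the reactant end of the path, on geometries from B3LYP-D3(BJ)/def2-SVP. This step's barrier is 61.6 kcal/mol at M06-2X/def2-TZVP and 60.5 kcal/mol at ωB97M-V/def2-TZVP: it moves by -1.1 kcal/mol. The 194 steps of its class computed alike show -1.3 kcal/mol in the median for that change, eight of ten between -1.9 kcal/mol and -0.7 kcal/mol: this step lies inside that span. What carries over to a next step computed alike is the barrier at M06-2X/def2-TZVP plus the class's median, with an allowance of 0.6 kcal/mol, as an estimate of the barrier at ωB97M-V/def2-TZVP: the sum lay that near in eight of ten or more of the steps counted. Left as it stands, this step's 61.6 kcal/mol at M06-2X/def2-TZVP lies 1.1 kcal/mol from its barrier at ωB97M-V/def2-TZVP; the class's median added gives a sum of 60.3 kcal/mol, 0.2 kcal/mol away: within the allowance. This step is itself among the 194 steps counted.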